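The forecaster could see the structures, the bonds that change, the level and the medium, and it could see no number of the calculation. The drawn step is this: `CC(=O)/[CH:3]=[N+:8](/C)[CH2-:7].C/[CH:5]=[CH:4]/C=O>>CC(=O)[C@@H:3]1[N:8](C)[CH2:7][C@H:5](C)[C@H:4]1C=O`.

The step drawn here, read from left to right, is a 1,3-dipolar cycloaddition of an azomethine ylide to an alkene.

Partner A is `[CH2-:7]/[N+:8](C)=[CH:3]\C(C)=O`, which bears C3, C7 and N8, and partner B is `C/[CH:5]=[CH:4]/C=O`, which bears C4 and C5.

What do the drawings settle? C3 carries the acetyl group, C7 is a bare methylene end and N8 carries a methyl group. On the other molecule, C4 carries the formyl group and C5 a methyl group. Two bonds form, C3-C4 and C7-C5. The product is a five-membered ring with one nitrogen in it.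

How high might the barrier be? The forecaster reasoned that the acetyl group on C3 would draw charge away from that carbon and leave the dipole less reactive. It expected the aldehyde on C4 to offset this by lowering the energy of the acceptor orbital. The forecaster judged that the barrier would come from this balance.

What lengths might the forming bonds have? The forecaster reasoned that C7 would carry the largest orbital coefficient and that C5 would be the electrophilic end of the alkene. It expected C7-C5 to be the shorter of the two forming bonds. It thought C3-C4 would be the longer bond because it would link two substituted carbons each carrying a carbonyl group.

Where on the path might the transition state lie? The forecaster concluded that it would be early because both forming bonds would still be long and the ring would still be open.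

How high is the climb? One convention comes in here: unless the sentence names something else, read every energy as electronic energy at ωB97M-V/def2-TZVP on geometries from B3LYP-D3(BJ)/def2-SVP in the gas phase and every barrier as measured from the complex of the two partners. The calculation gives a 6.7 kcal/mol barrier at ωB97M-V/def2-TZVP//B3LYP-D3(BJ)/def2-SVP in the gas phase, in electronic energy, above the complex of the two partners. The blind forecast of 13.0 kcal/mol for the barrier in electronic energy above the complex of the two partners at ωB97M-V/def2-TZVP//B3LYP-D3(BJ)/def2-SVP in the gas phase proved 6.3 kcal/mol too high.

What does the whole step release or cost? It carries a reaction energy of -42.2 kcal/mol at ωB97M-V/def2-TZVP//B3LYP-D3(BJ)/def2-SVP in the gas phase, in electronic energy, between the minima at the two ends of the path.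

How does the ring close? The path runs in one stage. The optimised saddle point has a C7-C5 distance of 2.23 Å at the transition state. The forecast of 2.20 Å for C7-C5 proved 0.03 Å too short, which counts as a hit.

And the other forming bond? The same structure has a C3-C4 distance of 2.69 Å. The forecast of 2.50 Å for C3-C4 proved 0.19 Å too short. At the other end, the ring has a C3-C4 distance of 1.60 Å at the product end of the path and a C7-C5 distance of 1.55 Å.

What do the frontier orbitals of the separate partners look like? They place the HOMO of partner A at -5.2 eV at B3LYP-D3(BJ)/def2-SVP and the LUMO of partner B at -1.7 eV at B3LYP-D3(BJ)/def2-SVP. The gap from the HOMO of partner B to the LUMO of partner A at B3LYP-D3(BJ)/def2-SVP, 5.7 eV, is larger than the gap from the HOMO of partner A to the LUMO of partner B at B3LYP-D3(BJ)/def2-SVP, 3.5 eV.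

How far have the bonds come, and has charge moved? Two terms need fixing here: by bond order is meant the Wiberg bond order in the IAO basis, by charge the IAO charge, at B3LYP-D3(BJ)/def2-SVP. Between the partners, partner A has given up 0.18 e of charge at the transition state, and partner B has taken up 0.18 e of charge at the transition state. The saddle point has a bond order of 0.34 for C7-C5 at the transition state and a bond order of 0.12 for C3-C4. C7-C5 has made 33% of its change in bond order, and C3-C4 has made 12% of its change in bond order. Along the path C3-C4 lags behind C7-C5. On average the two forming bonds stand at 23% of their change in bond order at the transition state. The blind forecast that the transition state would be early holds: the transition state is early.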